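`CO/[CH:5]=[CH:8]/[CH:9]=[CH2:2].O=C1C=CC(=O)[CH:1]=[C:3]1Br`

Two bonds have to be made in this step: C2-C1 and C5-C3. Nothing is marked to break outright, yet four other bonds change. C2-C9 drops to a single bond, C8-C5 drops to a single bond, C1-C3 drops to a single bond, and C9-C8 rises to a double bond. Where do you find these atoms? C5 holds the methoxy group of `CO/[CH:5]=[CH:8]/[CH:9]=[CH2:2]`, and C3 holds the bromine of `O=C1C=CC(=O)[CH:1]=[C:3]1Br`. In `CO[C@@H:5]1[CH:8]=[CH:9][CH2:2][C@H:1]2C(=O)C=CC(=O)[C@@:3]12Br` a new ring of six carbons holds C5, C8, C9, C2, C1 and C3.

As drawn, from left to right, this step is a Diels-Alder reaction.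

Where was the saddle point located? It and the minima on both sides were optimised at B3LYP-D3(BJ)/def2-SVP, and every other level you meet today is a single point on those geometries. At the saddle point the reacting atoms form a ring of six atoms, and the shape is exo.

So what do you ask of each level? How high is the barrier, what is the reaction energy, and how far does the barrier shift from the number at the geometry's own level?

One convention before any number: what follows is electronic energy at B3LYP-D3(BJ)/def2-SVP in the gas phase wherever nothing else is named, with each barrier counted from the separated molecules. For the climb to the saddle point, the calculation finds a 5.8 kcal/mol barrier in electronic energy above the separated molecules at B3LYP-D3(BJ)/def2-SVP in the gas phase. The whole step comes out with a reaction energy of -36.4 kcal/mol in electronic energy between the separate, relaxed molecules of the two sides at B3LYP-D3(BJ)/def2-SVP in the gas phase.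

Now stay with the functional of the geometry and change the basis set. One single point brings a 5.5 kcal/mol barrier in electronic energy above the separated molecules at B3LYP-D3(BJ)/6-31G(d)//B3LYP-D3(BJ)/def2-SVP in the gas phase. For the whole step, you get a reaction energy of -36.0 kcal/mol in electronic energy between the separate, relaxed molecules of the two sides at B3LYP-D3(BJ)/6-31G(d)//B3LYP-D3(BJ)/def2-SVP in the gas phase. And the shift? Set against B3LYP-D3(BJ)/def2-SVP, B3LYP-D3(BJ)/6-31G(d)//B3LYP-D3(BJ)/def2-SVP moves the barrier, counted from the separated molecules, by 0.3 kcal/mol, which counts as about the same, both in electronic energy in the gas phase.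

One further basis set remains on that functional. Here the saddle point stands at a 10.0 kcal/mol barrier in electronic energy above the separated molecules at B3LYP-D3(BJ)/def2-TZVP//B3LYP-D3(BJ)/def2-SVP in the gas phase. The two sides of the step are separated by a reaction energy of -28.4 kcal/mol in electronic energy between the separate, relaxed molecules of the two sides at B3LYP-D3(BJ)/def2-TZVP//B3LYP-D3(BJ)/def2-SVP in the gas phase. What is the shift this time? Set against B3LYP-D3(BJ)/def2-SVP, B3LYP-D3(BJ)/def2-TZVP//B3LYP-D3(BJ)/def2-SVP raises the barrier, counted from the separated molecules, by 4.2 kcal/mol, both in electronic energy in the gas phase.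

Turn now to a second functional, again with two basis sets. The calculation arrives at a 9.2 kcal/mol barrier in electronic energy above the separated molecules at M06-2X/6-31G(d)//B3LYP-D3(BJ)/def2-SVP in the gas phase. Beside it stands a reaction energy of -42.0 kcal/mol in electronic energy between the separate, relaxed molecules of the two sides at M06-2X/6-31G(d)//B3LYP-D3(BJ)/def2-SVP in the gas phase. How far has the barrier shifted? Set against B3LYP-D3(BJ)/def2-SVP, M06-2X/6-31G(d)//B3LYP-D3(BJ)/def2-SVP raises the barrier, counted from the separated molecules, by 3.4 kcal/mol, both in electronic energy in the gas phase.

Keep that functional and take the other basis set. You now read off a 12.7 kcal/mol barrier in electronic energy above the separated molecules at M06-2X/def2-TZVP//B3LYP-D3(BJ)/def2-SVP in the gas phase. For the whole step, the companion number is a reaction energy of -35.3 kcal/mol in electronic energy between the separate, relaxed molecules of the two sides at M06-2X/def2-TZVP//B3LYP-D3(BJ)/def2-SVP in the gas phase. The shift again? Set against B3LYP-D3(BJ)/def2-SVP, M06-2X/def2-TZVP//B3LYP-D3(BJ)/def2-SVP raises the barrier, counted from the separated molecules, by 6.9 kcal/mol, both in electronic energy in the gas phase.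

One functional is left, with one basis set. On the same saddle point it yields a 7.1 kcal/mol barrier in electronic energy above the separated molecules at PBE0-D3(BJ)/def2-TZVP//B3LYP-D3(BJ)/def2-SVP in the gas phase. For the step as a whole, you have a reaction energy of -38.2 kcal/mol in electronic energy between the separate, relaxed molecules of the two sides at PBE0-D3(BJ)/def2-TZVP//B3LYP-D3(BJ)/def2-SVP in the gas phase. And the last shift? Set against B3LYP-D3(BJ)/def2-SVP, PBE0-D3(BJ)/def2-TZVP//B3LYP-D3(BJ)/def2-SVP raises the barrier, counted from the separated molecules, by 1.3 kcal/mol, both in electronic energy in the gas phase.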